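Start with the groups on the reacting atoms in `c1coc([C:2](/[CH:3]=[CH:6]/CCC[CH:1]=[CH2:5])=[CH2:9])c1>>c1coc([C:2]2=[CH:3][C@@H:6]3CCC[C@H:1]3[CH2:5][CH2:9]2)c1`. The step drawn here, read from left to right, is an intramolecular Diels-Alder reaction. The reactant is one open chain with a furan ring at one end and a terminal alkene at the other. The furan ring is attached through the carbon next to its oxygen, and the atom it is attached to is C2. C2 carries three things: the furan ring, the methylene end C9 through a double bond, and C3 through a single bond. C3 bears one hydrogen and is double-bonded to C6. The four carbons C9, C2, C3 and C6 make up the diene. The furan ring stands on C2, one of its two middle carbons, and C9, one of its two end carbons, bears only its two hydrogens. C6, the other end carbon, bears one hydrogen and a tether of three methylene groups. That tether ends at C1, which bears one hydrogen and is double-bonded to the methylene end C5. The alkene carries nothing besides the tether. In the step, C6-C1 forms and C9-C5 forms. C1-C5 drops to a single bond. C2-C9 drops to a single bond. C6-C3 drops to a single bond. C3-C2 rises to a double bond. The product has a new six-membered ring of C2, C3, C6, C1, C5 and C9, fused through C6 and C1 to a new five-membered ring that holds the three methylene groups of the tether. C2 still bears the furan ring, C6 and C1 are ring-fusion carbons with one hydrogen each, and C5 and C9 are now ring methylene groups. Geometries from B3LYP-D3(BJ)/def2-SVP; on them electronic energies in the gas phase, barriers from the reactant at its lowest located minimum. The barrier of this step: 25.5 kcal/mol at M06-2X/def2-TZVP; 26.0 kcal/mol at ωB97M-V/def2-TZVP; the move, +0.5 kcal/mol. In its class, 329 steps computed alike, the same change comes to +0.2 kcal/mol in the median and to between -0.2 kcal/mol and +0.7 kcal/mol in eight of ten: this step lies inside that span. Between M06-2X/def2-TZVP and ωB97M-V/def2-TZVP the class's median move is small, +0.2 kcal/mol: on a next step of this class computed alike it is the allowance that counts: 0.5 kcal/mol around the barrier at M06-2X/def2-TZVP with the median added, as in eight of ten or more of these steps. Held against this step: the sum, 25.7 kcal/mol, lies 0.3 kcal/mol from the barrier at ωB97M-V/def2-TZVP, 26.0 kcal/mol: inside the allowance.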